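`CC(=O)[C:4]1=[C:10](C)[N:2](C)[C:1](=[O:9])[C:5]1=[O:3]>>CC(=O)[C:4](/[C:10](C)=[N:2]/C)=[C:5]=[O:3].[C-:1]#[O+:9]`

`COC(=O)[C:4]1=[C:10](C)[N:2](C)[C:1](=[O:9])[C:5]1=[O:3]>>COC(=O)[C:4](/[C:10](C)=[N:2]/C)=[C:5]=[O:3].[C-:1]#[O+:9]`

Each of the two reactions drawn here, read from left to right, is a loss of carbon monoxide from a pyrrole-2,3-dione to an imidoylketene.

One thing separates the two structures: the group on C4, an acetyl group in the acetyl member and a methoxycarbonyl group in the methoxycarbonyl member. The rest is drawn alike. Each reactant is a five-membered ring of C1, N2, C10, C4 and C5. C1 carries O9 and C5 carries O3 as carbonyl oxygens, N2 and C10 each bear a methyl group, and C4-C10 is the double bond of the ring.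

In both reactions two bonds break, N2-C1 and C1-C5, and none forms. C1 leaves the ring with O9, and C1-O9 ends up as the triple bond of carbon monoxide. In the atoms left behind, C4-C10 drops to a single bond, N2-C10 rises to a double bond and C5-C4 rises to a double bond.

C4 is an end of neither breaking bond. It stands next to C5, which is an end of C1-C5, and the changed group sits directly on it.

Each reaction gives two products: carbon monoxide and an open-chain imidoylketene, with the ketene unit running through C4, C5 and O3 and the imine at N2-C10.

A barrier means, for both members, the height above the reactant at its lowest located minimum; the level B3LYP-D3(BJ)/def2-SVP and the gas phase hold for every barrier here; each structure is optimised at B3LYP-D3(BJ)/def2-SVP, and the harmonic frequencies are computed on it at the same level; no lower barrier is named where the two lie within 1.0 kcal/mol; to get the zero-point-corrected energy, the harmonic vibrations' zero-point energy is added to the electronic energy.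

The acetyl member comes to a barrier of 50.4 kcal/mol in electronic energy, the methoxycarbonyl member to one of 48.2 kcal/mol: the methoxycarbonyl member has the lower one, by 2.2 kcal/mol.

In the zero-point-corrected energy one finds a barrier of 47.0 kcal/mol for the acetyl member and of 44.9 kcal/mol for the methoxycarbonyl member; the methoxycarbonyl member's is the lower by 2.1 kcal/mol.

Between electronic energy and the zero-point-corrected energy the two barriers move by -3.4 kcal/mol (the acetyl member) and -3.3 kcal/mol (the methoxycarbonyl member); taken as the methoxycarbonyl member's barrier less the acetyl member's, the gap is -2.2 kcal/mol in electronic energy and -2.1 kcal/mol in the zero-point-corrected energy, a move of 0.1 kcal/mol.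

Among 202 counted pairs that 139 reactions of the class form, the same change of the kind of energy moves a barrier by 3.4 kcal/mol in the median and a pair's gap by 0.1 kcal/mol, sizes without sign; eight of ten gaps move by 0.2 kcal/mol or less; counted over the 139 pairs whose gap is called in electronic energy: the same order in the zero-point-corrected energy in 138, the other order in none, too close to call in 1; the count holds this pair too.

If a further pair of this class is in question, the gap in electronic energy carries over to the zero-point-corrected energy as it is, within 0.2 kcal/mol in eight cases of ten; against a gap's 0.1 kcal/mol, a barrier's own median move is 3.4 kcal/mol: twice as much or more; the 0.2 kcal/mol comes from the spread of the gaps' moves and holds nothing of the error of the harmonic treatment.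

The gap of this pair moves by 0.1 kcal/mol, which lies within the 0.2 kcal/mol of eight in ten; and the order stands: the lower barrier is the methoxycarbonyl member's in electronic energy and in the zero-point-corrected energy.

How often such an estimate holds was counted on some computed cases of the class; for further cases it may hold less often.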